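`Fc1ccc([C:8]#[N+:9][O-:2])cc1.C[C:7]#[CH:3]>>C[c:7]1[o:2][n:9][c:8](-c2ccc(F)cc2)[cH:3]1`

`Fc1ccc([C:8]#[N+:9][O-:2])cc1.C1CC1[C:7]#[CH:3]>>Fc1ccc(-[c:8]2[n:9][o:2][c:7](C3CC3)[cH:3]2)cc1`

The pair shown is made of two reactions of a single class: each time, from left to right as drawn, a 1,3-dipolar cycloaddition of a nitrile oxide to an alkyne.

Both reactions start from one and the same nitrile oxide, `Fc1ccc([C:8]#[N+:9][O-:2])cc1`, and both bring a terminal alkyne to it, with C3 as the carbon that carries the hydrogen and C7 as the other alkyne carbon. The left-hand side of the methyl member holds the alkyne `C[C:7]#[CH:3]`, that of the cyclopropyl member the alkyne `C1CC1[C:7]#[CH:3]`. Each right-hand side is a single molecule, `C[c:7]1[o:2][n:9][c:8](-c2ccc(F)cc2)[cH:3]1` for the methyl member and `Fc1ccc(-[c:8]2[n:9][o:2][c:7](C3CC3)[cH:3]2)cc1` for the cyclopropyl member, built on a ring of five atoms: O2, N9, C8, C3 and C7.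

The right-hand side has two bonds that the left-hand side lacks, C8-C3 and O2-C7, and these close the ring. On the left C8-N9 and C3-C7 are drawn as triple bonds; on the right neither is triple, and each pair of atoms stays bonded as part of the ring. The plus charge on N9 and the minus charge on O2 are gone on the right.

The one group changed between the members is the substituent on C7: methyl in the methyl member, cyclopropyl in the cyclopropyl member. On the left-hand side it stands on the alkyne carbon C7, on the right-hand side on the ring carbon C7, between O2 and C3. On both sides, then, it stands directly on an atom whose bonds change. In the cyclopropyl member one carbon of the group is bonded to C7, and the group's other two carbons stand one bond beyond it.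

Structures are not part of the comparison: reactants and products are those optimised at B3LYP-D3(BJ)/def2-SVP for both levels; only the level changes; the reaction energies stay electronic and in the gas phase; right-hand side less left-hand side, taken between the separate, relaxed molecules of the two sides: that is either member's reaction energy; reaction energies are ranked with their signs, the more negative being the lower, and not ranked at 1.0 kcal/mol or less apart.

For the reaction energy at B3LYP-D3(BJ)/def2-SVP the calculation returns -82.0 kcal/mol for the methyl member and -83.4 kcal/mol for the cyclopropyl member: a difference of 1.4 kcal/mol, and the cyclopropyl member lies lower.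

At ωB97M-V/def2-TZVP the reaction energy of the methyl member is -85.7 kcal/mol and that of the cyclopropyl member -86.7 kcal/mol, 1.0 kcal/mol from each other: no lower member is named.

On paper, the cyclopropyl member's reaction forwards and the methyl member's backwards add up to an exchange, whose energy is the cyclopropyl member's reaction energy less the methyl member's.

On going from B3LYP-D3(BJ)/def2-SVP to ωB97M-V/def2-TZVP the reaction energy of the methyl member shifts by -3.7 kcal/mol, the one of the cyclopropyl member by -3.3 kcal/mol; the difference between the two changes by 0.4 kcal/mol, from -1.4 kcal/mol to -1.0 kcal/mol.

For 245 counted pairs from 172 reactions of the class, 0.5 kcal/mol is the median size of a difference's change, 3.2 kcal/mol that of a reaction energy's shift; in eight pairs out of ten the change is 1.1 kcal/mol or less; for the 156 pairs that can be ranked at B3LYP-D3(BJ)/def2-SVP, the ranking at ωB97M-V/def2-TZVP is the same in 135, reversed in none and too close to call in 21; this pair is one of the pairs counted for the class.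

If a further pair from the class is to be judged, take the difference at ωB97M-V/def2-TZVP to be its value at B3LYP-D3(BJ)/def2-SVP: within 1.1 kcal/mol of that value eight times out of ten; of the 156 ranked pairs the ranking survives in 135; a difference changes by 0.5 kcal/mol in the median, a reaction energy on its own shifts by 3.2 kcal/mol: at least twice as much; agreement between the two settings is counted; the accuracy of either level is a separate matter.

Held against that rule, this pair's difference changes by 0.4 kcal/mol, within the rule's 1.1 kcal/mol; and a ranking is possible at B3LYP-D3(BJ)/def2-SVP (the cyclopropyl member lower) but not at ωB97M-V/def2-TZVP.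

How often such an estimate holds was counted on some computed cases of the class; for further cases it may hold less often.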